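The first thought on seeing `COc1cccc(/[CH:3]=[CH:4]/[CH2:8][O:9][C:7](C(Cl)(Cl)Cl)=[NH:5])c1>>COc1cccc([C@@H:3]([CH:4]=[CH2:8])[NH:5][C:7](C(Cl)(Cl)Cl)=[O:9])c1` goes to the two ends of the chain: N5 has to reach C3, and O9 has to leave C8. As drawn, from left to right, this step is a [3,3]-sigmatropic rearrangement of an allylic imidate to an amide (the Overman type). In the drawing, N5-C3 forms and O9-C8 breaks. C4-C3 drops to a single bond and C8-C4 rises to a double bond, while N5-C7 drops to a single bond and C7-O9 rises to a double bond. N5 and O9 both stand on C7, and C3, C4 and C8 make up the allylic chain, so the atoms N5, C7, O9, C8, C4 and C3 close a cycle of six. The aryl ring, with its methoxy group in the meta position, stands on C3, and the trichloromethyl group stands on C7.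

The forecaster reasoned that trading a carbon-nitrogen double bond for a carbon-oxygen double bond would make the step strongly downhill. It reasoned that the loss of conjugation between the ring and the alkene would stand against that gain. The forecaster concluded that the transition state should be central since the product should lie much lower than the reactant. The forecaster judged that breaking of the carbon-oxygen bond should run ahead of bonding to nitrogen. It argued that the trichloromethyl group should make the imidate oxygen a good leaving group, and that the ring on C3 should stabilise positive charge on the allylic fragment. The forecaster pictured a somewhat dissociative saddle point, and it expected the breaking bond to be the shorter of the two partial bonds. The forecaster expected that cationic character at C3 would lower the barrier slightly through the aryl ring.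

For the energies, barriers are counted from the reactant at its lowest located minimum; unless something else is named they are given in enthalpy, in the gas phase, at ωB97M-V/def2-TZVP//B3LYP-D3(BJ)/def2-SVP. The step as a whole comes to a -15.7 kcal/mol reaction energy in enthalpy between the separate, relaxed molecules of the two sides at ωB97M-V/def2-TZVP//B3LYP-D3(BJ)/def2-SVP in the gas phase. How high is the climb on the way there? The calculation gives a barrier of 33.0 kcal/mol in enthalpy above the reactant at its lowest located minimum at ωB97M-V/def2-TZVP//B3LYP-D3(BJ)/def2-SVP in the gas phase. The blind forecast of 26.0 kcal/mol for the barrier in enthalpy above the reactant at its lowest located minimum at ωB97M-V/def2-TZVP//B3LYP-D3(BJ)/def2-SVP in the gas phase was 7.0 kcal/mol too low. As for the course of the step, the path runs in one stage.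

The geometry of the saddle point comes next. Its six reacting atoms form a chair: they lie roughly as in the chair form of cyclohexane, not as in its boat form. How far apart do the two ends of the new bond stand? The product carries an N5-C3 distance of 1.47 Å at the product end of the path, and the optimised structure of the transition state has an N5-C3 distance of 2.27 Å at the transition state. The forecast of 2.25 Å for N5-C3 was 0.02 Å too short, which counts as a hit. The breaking bond starts from an O9-C8 distance of 1.45 Å at the reactant end of the path, and the transition state has an O9-C8 distance of 2.06 Å at the transition state. The forecast of 1.95 Å for O9-C8 was 0.11 Å too short, which counts as a hit.

The bonding completes the account, and here by bond order is meant the Wiberg bond order in the IAO basis, by charge the IAO charge, at B3LYP-D3(BJ)/def2-SVP. The two bonds that form and break stand at an N5-C3 bond order of 0.26 at the transition state and an O9-C8 bond order of 0.31. Around C7 the computed structure has a C7-O9 bond order of 1.42 and an N5-C7 bond order of 1.55. Along the allylic chain come a C8-C4 bond order of 1.48 and a C4-C3 bond order of 1.42. How far has each drawn bond come? N5-C3 has covered 27% of the way to its product bond order, and O9-C8 has covered 65% of the way to its product bond order. On average the two forming and breaking bonds stand at 46% of their change in bond order, with a synchronicity of 0.58 at the transition state. The blind forecast that the transition state would be central holds: the transition state is central.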